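`CC(N)[C:8](=[O:6])[CH:7](C)[NH2:1]`

C8 is the carbonyl carbon, double-bonded to O6, and right next to it sits C7, which carries a methyl group, one hydrogen and the amino nitrogen N1: `CC(N)[C:8](=[O:6])[CH:7](C)[NH2:1]>>CC(N)[C:8]1([NH2:1])[O:6][CH:7]1C`. A carbon-nitrogen bond forms, a carbon-oxygen bond forms, a carbon-nitrogen bond breaks and a carbon-oxygen double bond becomes a single bond: this pattern the step shares with the other members of its class, steps that start from one molecule, all from two public data sets, all recomputed at one level. The class takes in which changing bonds share an atom and leaves out all else in a structure; in size the members go up to 9 non-hydrogen atoms. The reactant is a diamino ketone, neutral as drawn: on the other side of C8 stands a second carbon with the same set of methyl, amino and hydrogen, and no atom of that arm is labelled. N1 has two hydrogens and one bond to carbon, to C7. It stands two bonds from C8, and O6 stands two bonds from C7, across the bond between the two carbons. On the nitrogen side, C7-N1 breaks and C8-N1 forms, which puts the amino group on the carbonyl carbon. On the oxygen side, C7-O6 forms and C8-O6 drops to a single bond. At the saddle point the reacting atoms form a ring of four atoms: C8, N1, C7 and O6. The product is an epoxide, its new ring of three atoms closed by O6. C8 now bears the amino group and the second arm, C7 the methyl group and the hydrogen. The two barriers are taken from the minimum at the reactant end of the path; one level serves throughout, B3LYP-D3(BJ)/def2-SVP in the gas phase, for geometries and harmonic frequencies too; in this class one molecule passes through the saddle point. To the electronic barrier is added the change in zero-point energy, the energy that a molecule's vibrations keep even at absolute zero. This step's barrier goes from 67.2 kcal/mol in electronic energy to 64.7 kcal/mol with zero-point energy: by -2.5 kcal/mol. The class is counted over 104 steps: their median correction is -1.8 kcal/mol, and four in five of them fall between -3.2 kcal/mol and -0.8 kcal/mol; the step told here lies inside that range. To estimate a further step of this class, take 1.8 kcal/mol off its electronic barrier and expect to be within 1.4 kcal/mol, as for at least four in five counted steps. Checked on this step itself: 65.4 kcal/mol from the rule, 64.7 kcal/mol from the calculation, a distance of 0.7 kcal/mol, inside the margin.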